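In `C[C:7](=[O:4])[SiH2:1]C1CC1>>C[C:7][O:4][SiH2:1]C1CC1`, Si1-O4 forms and Si1-C7 breaks. The step drawn here, read from left to right, is a 1,2-shift of silicon from carbon to oxygen in an acylsilane. On the reactant side stands one neutral molecule, an acylsilane whose carbonyl carbon C7 is doubly bonded to O4 and singly bonded to Si1, with Si1 and O4 sharing no bond. On the product side stands one neutral molecule as well, a siloxycarbene, in which O4 bridges C7 and Si1 and C7 is drawn with two bonds and no hydrogen. Si1-C7 is the one link between the silicon and the carbon of the carbonyl group. C7-O4 drops to a single bond. C7 carries a methyl group, and Si1 carries two hydrogens and a cyclopropyl group, attached through one ring carbon. The geometries, the harmonic frequencies and the energies all come from one level, B3LYP-D3(BJ)/def2-SVP in the gas phase; in this class one molecule becomes another; both reaction energies are taken between the reactant and the product, each at its lowest located minimum, the reactant side's energy being taken off the product side's; 298.15 K, every species an ideal gas at 1 atm. This step's reaction energy: 33.1 kcal/mol in electronic energy, 32.4 kcal/mol in free energy; the correction is -0.7 kcal/mol. By itself the entropy term is -0.1 kcal/mol: no molecule is gained or lost, so little free motion is traded for vibration or back; the remaining -0.6 kcal/mol of the correction comes from zero-point energy and thermal enthalpy. Leaving the class aside and counting all 14,077 computed steps in which one molecule becomes another, none larger than 26 non-hydrogen atoms, the middle one of the corrections is 0.0 kcal/mol; four in five stay between -1.7 kcal/mol and +2.8 kcal/mol; for any such step of a class not counted here the electronic reaction energy stands as the estimate; margin 2.8 kcal/mol. Among 105 counted steps of this class the median correction is -0.8 kcal/mol; -1.5 kcal/mol to -0.1 kcal/mol holds four in five; the step told here stands inside that range. To estimate the reaction energy in free energy of a further step of this class, take 0.8 kcal/mol off its electronic reaction energy and allow 0.7 kcal/mol (how far that range reaches from its median); such a margin covers the correction alone and says nothing of how accurate either reaction energy is. This step by the coarser rule: 33.1 kcal/mol unchanged, against 32.4 kcal/mol from the calculation, a gap of 0.7 kcal/mol, inside that rule's margin of 2.8 kcal/mol. The class's rule yields 33.1 kcal/mol less 0.8 kcal/mol, that is 32.3 kcal/mol, and leaves 0.1 kcal/mol to the computed 32.4 kcal/mol: inside the class's margin of 0.7 kcal/mol; on this step the class's rule is the closer of the two. B3LYP-D3(BJ)/def2-SVP puts this step's electronic reaction energy too high: on the same geometries ωB97M-V/def2-TZVP gives +25.9 kcal/mol.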